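Consider the rearrangement `C[C:6]1([C:4](C)=[C:1](C)C)O[CH2:7]1>>C[C:6]1=[C:4](C)[C:1](C)(C)[CH2:7]O1`, in which a three-membered ring with one oxygen atom and an alkenyl substituent becomes a five-membered ring. How high is the barrier, and which of the two bonds that form and break, C7-C6 or C1-C7, has changed further at the transition state? Barriers are counted from the reactant as the data set optimised it on its own; unless something else is named they are given in electronic energy, in the gas phase, at B3LYP-D3/TZVP. The RGD1 data set reports no path followed from this saddle point at a DFT level; it assigned the saddle point to this reaction with a trained classifier; the energies, at B3LYP-D3/TZVP, are the set's own, and the bond orders and charges are ours, at B3LYP-D3(BJ)/def2-SVP on the set's geometries. The data set lists this step in the opposite direction: the side told here as the reactant is the one that it lists as the product, and the barrier told here is counted from the data set's own energies of the saddle point and of that side.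

The solution begins with the drawn structures. In the reactant `C[C:6]1([C:4](C)=[C:1](C)C)O[CH2:7]1`, C6 and C7 share the small ring with the oxygen atom. C6 also carries a methyl group and the alkene carbon C4. C4 is doubly bonded to C1, which bears two methyl groups. In the product `C[C:6]1=[C:4](C)[C:1](C)(C)[CH2:7]O1`, the oxygen atom is bonded to both C6 and C7, as in the reactant, so both carbon-oxygen bonds persist. The methylene carbon C7 has a new neighbour.

Setting the two structures side by side gives the list of changes. C7-C6 breaks. C1-C7 forms. C1-C4 drops to a single bond. C6-C4 rises to a double bond. The methylene group thus exchanges one end of a three-carbon unit for the other, while the oxygen atom holds it to C6 throughout. The four reacting atoms C7, C6, C4 and C1 form a ring of four atoms at the transition state, and the product ring counts five members: C6, C4, C1, C7 and the oxygen atom.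

Three questions remain open. How long are the two changing bonds at the saddle point? How far has each changed, and where does the transition state stand between the two sides? What does the step cost, and what does it return?

On the distances, the calculation gives 2.03 Å for C7-C6 and 2.63 Å for C1-C7 at the transition state. For what follows, charges are IAO charges and bond orders are Wiberg bond orders in the IAO basis, at B3LYP-D3(BJ)/def2-SVP on the data set's geometries. The methylene carbon shows a C7-C6 bond order of 0.50 at the transition state and a C1-C7 bond order of 0.23. The three-carbon unit shows a C1-C4 bond order of 1.56 and a C6-C4 bond order of 1.28. On the shares of change: C7-C6 has made 49% of its change in bond order, and C1-C7 has made 23% of its change in bond order. On the position of the saddle point, the two forming and breaking bonds have made 36% of their change in bond order on average, and the transition state is early.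

Does charge separate between the carbon atoms that part? The calculation gives C7 with a charge of -0.15 e at the transition state and C6 with a charge of 0.18 e.

Now the energies. For the forward step the calculation gives a barrier of 62.9 kcal/mol in electronic energy at B3LYP-D3/TZVP in the gas phase (above the reactant as the data set optimised it on its own). Between the two rings it gives a reaction energy in electronic energy at B3LYP-D3/TZVP in the gas phase (between the molecules of the two sides, each as the data set optimised it on its own) that comes to -24.9 kcal/mol. For the way back it gives an 87.8 kcal/mol reverse barrier in electronic energy at B3LYP-D3/TZVP in the gas phase (above the product as the data set optimised it on its own).

In short: a barrier of 62.9 kcal/mol in electronic energy at B3LYP-D3/TZVP in the gas phase (above the reactant as the data set optimised it on its own); C7-C6 further along than C1-C7 at the transition state.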